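How high is the barrier of this step, what does its transition state look like, and how close can a forecast from the structures alone come?

Let us begin with what the forecaster could see, and what it could not. It had the structures, the list of bonds that change, the level, the medium and the questions, and it had no number from the calculation. You can start from the same place, with the step as drawn: `N#Cc1ccc(-c2cc[n:2][c:4]([N:5]=[N+:3]=[N-:9])c2)cc1>>N#Cc1ccc(-c2cc[n:2]3[c:4](c2)[n:5][n:3][n:9]3)cc1`.

The step drawn here, read from left to right, is an azide-tetrazole ring closure.

Now read the drawing slowly. In the reactant, the six-membered ring holds the nitrogen N2, and its neighbour C4 carries the azide chain, which runs through N5 and N3 to the end atom N9. The cyanophenyl group stands on the ring carbon para to N2. No atom leaves and none is added, which makes the two sides isomers. On the right, N2-N9 forms and closes a ring. The product carries a five-membered tetrazole ring fused to the six-membered ring. Nothing is drawn as breaking. We will also keep C4-N5 and N3-N9 in mind, and return to them at the saddle point.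

From this much, the forecaster built its argument. The forecaster reasoned that the lone pair on N2 would attack N9 while the azide bent. It expected the azide to need turning toward N2 beforehand, at a small cost that would count in the barrier. The forecaster thought the cyano group would draw electron density out of the ring and weaken N2 as a nucleophile. That should raise the barrier somewhat, in its reasoning. The forecaster argued that the new ring would drive the closure, but that the transition state would enjoy little of that gain. The forecaster judged that a barrier height could be named from these points.

For the forming bond, the forecaster assumed that a closure of this kind would have a typical length at its saddle point. The forecaster expected N2-N9 to be short of the midpoint in distance, with the azide already bent. It concluded that the transition state would be central.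

Now let us turn to the calculation, one question at a time. The path has a single stage, and its saddle point has a single imaginary frequency of 278i cm-1.

Before any energy, here is the footing for all of them: the level is ωB97X-D/def2-TZVP//B3LYP-D3(BJ)/def2-SVP in the gas phase and the energies are given in free energy (harmonic, 1 M), unless something else is named; a barrier is counted from the reactant at its lowest located minimum. The balance between the two sides is a reaction energy in free energy (harmonic, 1 M) between the separate, relaxed molecules of the two sides at ωB97X-D/def2-TZVP//B3LYP-D3(BJ)/def2-SVP in the gas phase that comes to -0.2 kcal/mol.

Four comparisons come before the main figure. Going from the gas phase to a conductor-like polarizable continuum model of acetonitrile at B3LYP-D3(BJ)/def2-SVP, in electronic energy, lowers the barrier, counted from the reactant at its lowest located minimum, by 1.5 kcal/mol. Next, going from the gas phase to the SMD (solvation model based on density) continuum model of acetonitrile at B3LYP-D3(BJ)/def2-SVP, in electronic energy, lowers the barrier, counted from the reactant at its lowest located minimum, by 2.4 kcal/mol. Then, going from the gas phase to a conductor-like polarizable continuum model of toluene at B3LYP-D3(BJ)/def2-SVP, in electronic energy, moves the barrier, counted from the reactant at its lowest located minimum, by 0.8 kcal/mol, which counts as about the same. Finally, going from the gas phase to the SMD (solvation model based on density) continuum model of toluene at B3LYP-D3(BJ)/def2-SVP, in electronic energy, lowers the barrier, counted from the reactant at its lowest located minimum, by 1.5 kcal/mol.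

Now for the height of the climb itself, across the methods. Keeping the structures of the saddle point and of the minima on both sides as B3LYP-D3(BJ)/def2-SVP gave them, the barrier in free energy (harmonic, 1 M) above the reactant at its lowest located minimum in the gas phase is 21.2 kcal/mol at B3LYP-D3(BJ)/def2-SVP, 21.1 kcal/mol at B3LYP-D3(BJ)/def2-TZVP, 21.8 kcal/mol at M06-2X/6-31G(d), 22.5 kcal/mol at ωB97X-D/def2-SVP and 22.5 kcal/mol at ωB97X-D/def2-TZVP. The blind forecast of 24.0 kcal/mol for the barrier in free energy (harmonic, 1 M) above the reactant at its lowest located minimum at ωB97X-D/def2-TZVP//B3LYP-D3(BJ)/def2-SVP in the gas phase lies 1.5 kcal/mol over the calculated value and counts as a hit.

The next question is the geometry of the new bond. The path ends with N2-N9 measuring 1.35 Å at the product end of the path, and the saddle point has N2-N9 measuring 1.97 Å at the transition state. The forecast of 2.05 Å for N2-N9 is 0.08 Å longer than the calculated value and counts as a hit.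

How far has the electronic change come at the saddle point? A word on the measures comes beforehand: bond orders are Wiberg bond orders in the IAO basis and charges are IAO charges, at B3LYP-D3(BJ)/def2-SVP. Take the charges on the two atoms that join. The path starts with a charge of -0.31 e on N2 at the reactant end of the path, and the saddle point has a charge of -0.18 e on N2 at the transition state. The other partner starts with a charge of -0.12 e on N9 at the reactant end of the path, and the saddle point has a charge of -0.07 e on N9 at the transition state.

Then come the bonds we set aside. The saddle point has an N2-N9 bond order of 0.45, beside a C4-N5 bond order of 1.19 and an N3-N9 bond order of 2.09. N2-N9 stands at 37% of its change in bond order.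

On the position of the saddle point along the path, the blind forecast that the transition state would be central does not hold: the saddle point is early.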